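Question: by which of two orientations does `Cl[C:7]#[N+:1][O-:5]` add across the double bond of `C[C:9](C)=[CH:3]c1ccccc1`, and how high is each barrier?

Both paths share their starting molecules and their kind of change. The three-atom unit C7, N1, O5 carries a chlorine on C7, a formal positive charge on N1 and a formal negative charge on O5. The alkene has two methyl groups on C9 and a hydrogen and a phenyl ring on C3. In either path the two ends of the three-atom unit, C7 and O5, each bond to one alkene carbon, and the reacting atoms form a ring of five atoms at the transition state. The triple bond between C7 and N1 is drawn as a double bond in either product, and the alkene double bond as a single bond. Each product holds a five-membered ring with one stereocentre at C3.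

The fork lies in which end meets which carbon. On the methyl-bearing carbon at carbon path, C7-C9 forms and O5-C3 forms, giving `C[C:9]1(C)[C:7](Cl)=[N:1][O:5][C@@H:3]1c1ccccc1`. On the methyl-bearing carbon at oxygen path, C7-C3 forms and O5-C9 forms, giving `CC1(C)ON=C(Cl)[C@@H]1c1ccccc1`. Three questions are open. How long are the new bonds at each saddle point? How is the charge spread over the reacting atoms? How high is each barrier from the common zero?

Geometry comes before energy. The optimised saddle point of the one orientation has lengths of 2.29 Å for C7-C9 and 2.49 Å for O5-C3 at the transition state of the methyl-bearing carbon at carbon path. The other orientation shows lengths of 2.27 Å for C7-C3 and 2.47 Å for O5-C9 at the transition state of the methyl-bearing carbon at oxygen path. As for the place on the reaction coordinate, the transition state is early in both paths.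

Now the charges. For the meaning of these quantities, charges are IAO charges and bond orders are Wiberg bond orders in the IAO basis, at B3LYP-D3(BJ)/def2-SVP. At the carbon end of the three-atom unit, the charge on C7 at the transition state of the methyl-bearing carbon at carbon path, -0.09 e, is more negative than that at the transition state of the methyl-bearing carbon at oxygen path, -0.06 e. At its oxygen end, the charge on O5 at the transition state of the methyl-bearing carbon at carbon path, -0.31 e, is more positive than that at the transition state of the methyl-bearing carbon at oxygen path, -0.34 e. On the alkene side, the calculation finds a charge of 0.03 e on C9 at the transition state of the methyl-bearing carbon at carbon path and a charge of -0.12 e on C3. The rival saddle point carries a charge of 0.08 e on C9 at the transition state of the methyl-bearing carbon at oxygen path and a charge of -0.17 e on C3.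

Now the energies. As a convention, energies are given in electronic energy at ωB97M-V/def2-TZVP//B3LYP-D3(BJ)/def2-SVP in the gas phase, unless something else is named, and a barrier is counted from the separated molecules. For the products, the reaction energy in electronic energy between the separate, relaxed molecules of the two sides at ωB97M-V/def2-TZVP//B3LYP-D3(BJ)/def2-SVP in the gas phase on the methyl-bearing carbon at carbon path, -61.4 kcal/mol, is higher than that on the methyl-bearing carbon at oxygen path, -63.7 kcal/mol. For the barriers, from the methyl-bearing carbon at carbon path to the methyl-bearing carbon at oxygen path the barrier in electronic energy above the separated molecules at ωB97M-V/def2-TZVP//B3LYP-D3(BJ)/def2-SVP in the gas phase goes down by 3.3 kcal/mol, from 11.4 kcal/mol to 8.1 kcal/mol. At the level of the geometries themselves, the barrier in electronic energy above the separated molecules at B3LYP-D3(BJ)/def2-SVP in the gas phase on the methyl-bearing carbon at oxygen path, 3.1 kcal/mol, is lower than that on the methyl-bearing carbon at carbon path, 5.2 kcal/mol. The answer to the question follows from the computed barriers: the methyl-bearing carbon at oxygen path is favoured over the methyl-bearing carbon at carbon path, of the paths computed.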